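`C[C@@H:1]1[O:6][C:9](=O)[CH2:3][CH:4]=[C:5]1c1cc(F)cc(F)c1`

Notes to self, starting with what sits where. The reactant's ring has six atoms, one of them oxygen. C1 carries a methyl group and is bonded to O6 and to C5. C5 carries the aryl ring with its two fluorine atoms and is double-bonded to C4. C3 is a methylene between C4 and the carbonyl carbon C9. C9 is also bonded to O6.

The reaction as drawn: `C[C@@H:1]1[O:6][C:9](=O)[CH2:3][CH:4]=[C:5]1c1cc(F)cc(F)c1>>C/[CH:1]=[C:5](\c1cc(F)cc(F)c1)[CH:4]=[CH2:3].O=[C:9]=[O:6]`.

The step drawn here, read from left to right, is a retro-hetero-Diels-Alder loss of carbon dioxide from a 3,6-dihydro-2-pyranone to a diene.

Two bonds break: C3-C9 and C1-O6. In the drawn diene, C3-C4 rises to a double bond, C5-C1 rises to a double bond, and C4-C5 drops to a single bond. O6-C9 gains double-bond character in the carbon dioxide.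

The forecaster reasoned that six electrons would move around the ring in a single stage, with no intermediate. It reasoned that stretching C1-O6 would build partly cationic character at C1, and mistakenly took this to be delocalised over C5 and the aryl ring; such an allylic charge spreads to C4 instead. The oxygen end should take on carboxylate character. C3-C9 should lack any comparable polar stabilisation and should lag. The forecaster concluded that C1-O6 would change ahead of C3-C9. It reasoned that two single bonds would give way to new double bonds with little net driving force, and it inferred its barrier height from that. The transition state should sit roughly midway, with both bonds elongated.

Now the path, from the reactant end on. Unless something else is named, an energy here is an electronic energy at B3LYP-D3(BJ)/def2-SVP in the gas phase, and a barrier is counted from the minimum at the reactant end of the path. Bond orders are Wiberg bond orders in the IAO basis.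

Look at C1-O6 and C3-C9 here: 50% into the stretch of the path in which the bonds change, the electronic energy at B3LYP-D3(BJ)/def2-SVP in the gas phase stands at 35.2 kcal/mol above the minimum at the reactant end of the path; C3-C9 is 1.74 Å long (bond order 0.65), C1-O6 is 2.18 Å long (0.28).

Where does the transition state lie? The transition state comes at 52% of the stretch of the path in which the bonds change. The blind forecast that the transition state would be central holds: judged by how far the bond changes have come, the transition state is central.

At that transition state the calculation gives a barrier in electronic energy above the minimum at the reactant end of the path at B3LYP-D3(BJ)/def2-SVP in the gas phase that comes to 35.2 kcal/mol. Beside it stands a barrier in electronic energy above the minimum at the reactant end of the path at ωB97M-V/def2-TZVP//B3LYP-D3(BJ)/def2-SVP in the gas phase that comes to 41.1 kcal/mol. For the height, the blind forecast of 39.0 kcal/mol for the barrier in electronic energy above the minimum at the reactant end of the path at B3LYP-D3(BJ)/def2-SVP in the gas phase came out 3.8 kcal/mol too high. The profile as a whole: the blind forecast that the path would run in one stage holds: the path has a single stage.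

And do the two breaking bonds change together or one after the other? The forecast that C1-O6 would change before C3-C9 along the path holds: along the path C1-O6 changes before C3-C9. C1-O6 is half changed at 39% of the stretch of the path in which the bonds change, and C3-C9 is half changed at 61% of that stretch.

Then C3-C9 and C1-O6 again: 73% into the stretch of the path in which the bonds change, the electronic energy at B3LYP-D3(BJ)/def2-SVP in the gas phase stands at 28.9 kcal/mol above the minimum at the reactant end of the path; C3-C9 is 2.04 Å long (bond order 0.29), C1-O6 is 2.34 Å long (0.08).

The point at 73% of that stretch is not the path's end: its energy stands 29.9 kcal/mol above the minimum at the product end of the path.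

The calculation finds a reaction energy in electronic energy between the minima at the two ends of the path at B3LYP-D3(BJ)/def2-SVP in the gas phase that comes to -1.0 kcal/mol.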